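Start with the groups on and next to the reacting atoms in the drawing: `C[C:7]#[N+:5][S-:2].CC[C:8](C1CC1)=[O:4]>>CC[C@@:8]1(C2CC2)[S:2][N:5]=[C:7](C)[O:4]1`.

The step drawn here, read from left to right, is a 1,3-dipolar cycloaddition of a nitrile sulfide to a carbonyl group.

The nitrile sulfide `C[C:7]#[N+:5][S-:2]` is a short chain. A methyl group stands on C7, a triple bond joins C7 to N5, and N5 carries the terminal sulfur S2. As drawn, N5 has a formal positive charge and S2 a formal negative charge. C7 has no hydrogen on it, and its one carbon neighbour outside the chain is that methyl group.

The ketone `CC[C:8](=[O:4])C1CC1` has its carbonyl carbon C8 flanked by two different groups, an ethyl group and a cyclopropyl group, with O4 doubly bonded to C8. C8 has no hydrogen on it either. The cyclopropyl group is a ring of three carbons, and it is drawn unchanged on both sides of the arrow. The ethyl and methyl groups are drawn unchanged as well.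

Two bonds form in this step. The terminal sulfur bonds to the carbonyl carbon, so S2-C8 forms. The carbonyl oxygen bonds to the nitrile carbon, so C7-O4 forms. The triple bond C7-N5 drops to a double bond, and the double bond O4-C8 drops to a single bond. The sulfur-nitrogen bond is drawn on both sides.

What is new in the product, `CC[C@:8]1(C2CC2)[O:4][C:7](C)=[N:5][S:2]1`, is a five-membered ring of one sulfur, one nitrogen, one oxygen and two carbons, drawn with no formal charges. C8 now bears sulfur, oxygen, ethyl and cyclopropyl and is a stereocentre, and C7 bears oxygen, methyl and the double bond to nitrogen.

Counted from the separated molecules; in this class two molecules meet at the saddle point; all at B3LYP-D3(BJ)/def2-SVP in the gas phase, the geometries and harmonic frequencies too.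

Vibrations keep half a quantum each even at absolute zero: the zero-point energy; its change on the way to the saddle point goes into the barrier.

In electronic energy 5.2 kcal/mol, with zero-point energy 6.3 kcal/mol: this reaction's correction comes to +1.1 kcal/mol.

Four in five of 42 counted reactions of the class show a correction from +0.9 kcal/mol to +1.8 kcal/mol, median +1.2 kcal/mol.

Among these reactions a correction of +1.2 kcal/mol brought the electronic barrier to the one with zero-point energy, within a margin of 0.6 kcal/mol, in at least four cases in five.

Here: 5.2 kcal/mol plus 1.2 kcal/mol makes 6.4 kcal/mol, against 6.3 kcal/mol computed: 0.1 kcal/mol apart, inside the margin.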